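Here is the reaction on the board, and I want you to read it group by group: `CO[C:4]1=[CH:6][C@@H:3]2[O:9][C:7](=O)[C@H:10]1[C:11](C)=[CH:5]2>>CO[c:4]1[cH:6][cH:3][cH:5][c:11](C)[cH:10]1.O=[C:7]=[O:9]`. What sits on or next to the reacting atoms of the reactant `CO[C:4]1=[CH:6][C@H:3]2[CH:5]=[C:11](C)[C@@H:10]1[C:7](=O)[O:9]2`? C3 carries one hydrogen and is bonded to O9. C10 carries one hydrogen and is bonded to the carbonyl carbon C7. Now look one atom further out. Beside C10 stand the two carbons that bear the substituents: C4 holds a methoxy group and C11 holds a methyl group. Beside C3 stand C6 and C5, each with one hydrogen. C7 bears its carbonyl oxygen and is joined to O9.

The step drawn here, read from left to right, is a retro-Diels-Alder loss of carbon dioxide from the bicyclic adduct of a 2-pyrone and an alkyne.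

How is this skeleton built? Three bridges of two atoms each run between C3 and C10: C6 with C4, C5 with C11, and O9 with C7. The two carbon bridges hold the drawn double bonds C4-C6 and C11-C5. Which bonds must go? Two bonds break, C10-C7 and C3-O9, and that removes the whole bridge of O9 and C7 from the skeleton. No bond forms between atoms that were apart in the reactant. O9-C7 rises to a double bond, and with the carbonyl oxygen still on C7, this fragment leaves as `O=C=O`.

And what stays behind? The six carbons keep their ring. Walk round it from C4: you pass C6, C3, C5, C11 and C10, and you are back at C4. In the reactant, C10-C4, C10-C11, C6-C3 and C3-C5 are drawn as single bonds. In the product, these four and the two drawn double bonds are all bonds of one benzene ring, `CO[c:4]1[cH:6][cH:3][cH:5][c:11](C)[cH:10]1`. C4 keeps its methoxy group and C11 keeps its methyl group, with C10 and its hydrogen standing between them. C3, C5 and C6 each keep their hydrogen, and no hydrogen moves in this step.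

A bond's progress is the share made of its change in Wiberg bond order from end to end of the path; the energies, electronic, in the gas phase, at B3LYP-D3(BJ)/def2-SVP, count from the minimum at the reactant end of the path. 12.1 kcal/mol is the barrier, -49.0 kcal/mol the reaction energy. The saddle point in numbers: C10-C7 1.70 Å (bond order 0.71) and C3-O9 1.95 Å (bond order 0.43). The 372 steps of its class, computed alike, have a median of 39% for how far the two breaking bonds have come at the saddle point, and eight of ten lie between 36% and 41%; here it is 36% on the mean: this step lies at the lower edge of that span, within a point of its end. Of these steps the half with a reaction energy of -53.4 kcal/mol or under has its saddle points at a median of 39%, the other half at 39%: within a point of each other: in this class the two halves do not part; this step is of the less downhill half. Beside two other classes computed alike, from the most downhill on, each with its median reaction energy and the median of how far the bonds have come at its saddle points: this step's own class, 372 steps: -53.4 kcal/mol, 39%; 176 steps of the kind a six-electron ring closure of a dienylketene to a cyclohexa-2,4-dienone: -29.4 kcal/mol, 26%; 155 steps of the kind a 1,3-borotropic shift of an allylboron compound: +4.5 kcal/mol, 54%. Over the steps of this step's class the bond in C10-C7's place is the further along at the saddle point in 0 of every 100, the one in C3-O9's place in 83; in 17 the two are level or no call can be made; in this step C3-O9 is the further along. On a next step of this step's class allow for 3 points to either side of the class's median: eight of ten or more of its steps lie within that.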